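What should I quote as the barrier of this step, when one saddle point seems to carry several numbers?

Start with the drawing, before any number: `C[N+:7](C)([CH2:5][CH:6]=[CH2:3])[CH-:1][c:9]1ccccn1>>C[N:7](C)[C@@H:1]([CH2:3][CH:6]=[CH2:5])[c:9]1ccccn1`. N7 carries the positive charge, two methyl groups and the allyl chain of C5, C6 and C3. C1, bonded to N7, carries the negative charge, one hydrogen and the pyridine ring, joined through C9, the ring carbon next to the ring nitrogen. Going from left to right, C3-C1 forms and C5-N7 breaks. In the same step, C3-C6 drops to a single bond and C6-C5 rises to a double bond. The product as drawn has no formal charge left, and its nitrogen is a neutral tertiary amine.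

As drawn, from left to right, this step is a [2,3]-sigmatropic rearrangement of an allylic sulfonium or ammonium ylide.

Now think as someone would who has only these structures. One would expect the pyridine ring to spread the charge on C1 and steady the reactant, which would raise the barrier somewhat. The forecaster reasoned that the same ring would also ease the charge at C1 in the transition state. It thought the charged reactant would have an electrostatic drive to collapse into a neutral molecule. The forecaster expected the step to release energy because both charges would vanish and a carbon-carbon bond would replace a weaker carbon-nitrogen bond. It thought the conjugation with the pyridine ring would temper that release somewhat.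

Before any number, we need one convention. Here the level is ωB97M-V/def2-TZVP//B3LYP-D3(BJ)/def2-SVP in the gas phase, energies are told in electronic energy and a barrier is measured from the reactant at its lowest located minimum, save where something else is named.

On that footing, the saddle point stands at a barrier of 13.6 kcal/mol at ωB97M-V/def2-TZVP//B3LYP-D3(BJ)/def2-SVP in the gas phase, in electronic energy, above the reactant at its lowest located minimum. The blind forecast of 14.0 kcal/mol for the barrier in electronic energy above the reactant at its lowest located minimum at ωB97M-V/def2-TZVP//B3LYP-D3(BJ)/def2-SVP in the gas phase was 0.4 kcal/mol too high, which counts as a hit.

Now walk through the kinds of energy, one at a time. With the zero-point term, the count becomes a barrier of 12.5 kcal/mol at ωB97M-V/def2-TZVP//B3LYP-D3(BJ)/def2-SVP in the gas phase, in electronic energy with zero-point energy, above the reactant at its lowest located minimum. The next kind along gives a barrier of 12.3 kcal/mol at ωB97M-V/def2-TZVP//B3LYP-D3(BJ)/def2-SVP in the gas phase, in enthalpy, above the reactant at its lowest located minimum. Moving on to free energy, we reach a barrier of 12.9 kcal/mol at ωB97M-V/def2-TZVP//B3LYP-D3(BJ)/def2-SVP in the gas phase, in free energy (harmonic, 1 atm), above the reactant at its lowest located minimum. A different treatment of the soft vibrations leaves a barrier of 12.8 kcal/mol at ωB97M-V/def2-TZVP//B3LYP-D3(BJ)/def2-SVP in the gas phase, in free energy (low modes after Grimme, 1 atm), above the reactant at its lowest located minimum.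

The standard state of a free energy is the reference pressure or concentration at which each species is counted, and for dissolved species that reference is a concentration. Changing that reference for the same treatment of the vibrations yields a barrier of 12.8 kcal/mol at ωB97M-V/def2-TZVP//B3LYP-D3(BJ)/def2-SVP in the gas phase, in free energy (low modes after Grimme, 1 M), above the reactant at its lowest located minimum.

Then there is the starting point of the count. The reactant end of the path is a minimum of its own, and a count may begin there. The climb from it is a barrier of 7.7 kcal/mol at ωB97M-V/def2-TZVP//B3LYP-D3(BJ)/def2-SVP in the gas phase, in electronic energy, above the minimum at the reactant end of the path.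

Last, look at where the step leads. The step has a reaction energy of -47.6 kcal/mol at B3LYP-D3(BJ)/def2-SVP in the gas phase, in electronic energy, between the minima at the two ends of the path. It also has a reaction energy of -48.5 kcal/mol at ωB97M-V/def2-TZVP//B3LYP-D3(BJ)/def2-SVP in the gas phase, in electronic energy, between the minima at the two ends of the path. The path shows a reaction energy of -44.1 kcal/mol at ωB97M-V/def2-TZVP//B3LYP-D3(BJ)/def2-SVP in the gas phase, in electronic energy, between the reactant and the product, each at its lowest located minimum. The blind forecast of -42.0 kcal/mol for the reaction energy in electronic energy between the reactant and the product, each at its lowest located minimum at ωB97M-V/def2-TZVP//B3LYP-D3(BJ)/def2-SVP in the gas phase was 2.1 kcal/mol too high.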